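The bonds at stake in `CC(=O)OC[N+:5]([B-:2](F)(F)[CH2:9][CH:8]=[CH2:7])=[CH2:3]>>CC(=O)OC[N:5]([B:2](F)F)[CH2:3][CH2:7][CH:8]=[CH2:9]` are C7-C3, which has to be made, and C9-B2, which has to be broken. The step drawn here, read from left to right, is a transfer of the allyl group from boron to the imine carbon within the adduct of an allylborane with an imine, over a ring of six, giving an aminoborane. In the reactant, B2 carries a formal negative charge and four groups: two fluorines, the allyl chain through C9, and N5. N5 carries the formal positive charge, and besides boron it holds an acetoxymethyl group and a double bond to C3, a methylene end. The allyl chain runs from C9, a methylene on boron, through C8 to C7, a terminal methylene joined to C8 by the double bond. In the same step in which C7-C3 forms and C9-B2 breaks, C7-C8 drops to a single bond, C8-C9 rises to a double bond and N5-C3 drops to a single bond. The ring at the saddle point is a chair. The product `[CH2:9]=[CH:8][CH2:7][CH2:3][N:5](COC(C)=O)[B:2](F)F` is new in its homoallyl chain on N5, which starts at C3 and ends at C9, and in its boron B2, which bears two fluorines and N5, with no formal charge on either atom. Electronic energies in the gas phase, barriers from the reactant at its lowest located minimum; both levels on geometries from B3LYP-D3(BJ)/def2-SVP. From M06-2X/def2-TZVP to ωB97M-V/def2-TZVP this step's barrier goes from 5.9 kcal/mol to 6.5 kcal/mol: by +0.6 kcal/mol. The moves of 192 steps computed alike in its class have the median +0.9 kcal/mol; eight of ten of those steps lie between +0.5 kcal/mol and +1.2 kcal/mol: this step lies inside that span. For a next step of this class computed alike, add the class's median to its barrier at M06-2X/def2-TZVP and allow 0.4 kcal/mol either way for the barrier at ωB97M-V/def2-TZVP: eight of ten or more of the counted steps lay inside. Before anything is added, this step's two barriers stand 0.6 kcal/mol apart; counting the median in, the sum is 6.8 kcal/mol, the distance 0.3 kcal/mol: within the allowance. This step is itself among the 192 steps counted.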